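`COC(=O)C[N+:3](=[CH2:2])[O-:1].FC(F)(F)C[C:6]#[CH:9]`

Five reacting atoms form the ring at the transition state: O1, N3, C2, C9 and C6. The reaction as drawn is `COC(=O)C[N+:3](=[CH2:2])[O-:1].FC(F)(F)C[C:6]#[CH:9]>>COC(=O)C[N:3]1[CH2:2][CH:9]=[C:6](CC(F)(F)F)[O:1]1`.

What does the drawing settle? C2 carries a double bond to N3, which holds the formal positive charge, and O1 on N3 holds the negative one. C6 and C9 share a triple bond; C6 bears a methylene with the trifluoromethyl group, and C9 bears a hydrogen. Two bonds form, C2-C9 and O1-C6. C2-N3 drops to a single bond, and C9-C6 becomes the double bond of the new ring.

As drawn, from left to right, this step is a 1,3-dipolar cycloaddition of a nitrone to an alkyne.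

How high is the barrier of this one saddle point, and what happens to that number when the kind of energy or the starting point of the count changes? One setting has to be named before any value.

The setting, unless another is named: electronic energy, ωB97M-V/def2-TZVP//B3LYP-D3(BJ)/def2-SVP, the gas phase, with a barrier measured from the separated molecules. The calculation gives the step a 7.5 kcal/mol barrier above the separated molecules, in electronic energy at ωB97M-V/def2-TZVP//B3LYP-D3(BJ)/def2-SVP in the gas phase.

What happens once the zero-point term enters? The saddle point then stands at an 8.8 kcal/mol barrier above the separated molecules, in electronic energy with zero-point energy at ωB97M-V/def2-TZVP//B3LYP-D3(BJ)/def2-SVP in the gas phase.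

And with the thermal terms of enthalpy? Next comes an 8.2 kcal/mol barrier above the separated molecules, in enthalpy at ωB97M-V/def2-TZVP//B3LYP-D3(BJ)/def2-SVP in the gas phase.

What does free energy make of it? The step carries a 22.4 kcal/mol barrier above the separated molecules, in free energy (harmonic, 1 atm) at ωB97M-V/def2-TZVP//B3LYP-D3(BJ)/def2-SVP in the gas phase.

How do the low modes enter? Their treatment gives a 23.0 kcal/mol barrier above the separated molecules, in free energy (low modes after Grimme, 1 atm) at ωB97M-V/def2-TZVP//B3LYP-D3(BJ)/def2-SVP in the gas phase.

Which standard state applies? The standard state of a free energy for dissolved species is the reference concentration at which each species is taken to stand when the value is quoted. On that footing the harmonic treatment yields a 20.5 kcal/mol barrier above the separated molecules, in free energy (harmonic, 1 M) at ωB97M-V/def2-TZVP//B3LYP-D3(BJ)/def2-SVP in the gas phase. The low-mode treatment yields a 21.1 kcal/mol barrier above the separated molecules, in free energy (low modes after Grimme, 1 M) at ωB97M-V/def2-TZVP//B3LYP-D3(BJ)/def2-SVP in the gas phase.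

From where is the barrier counted? The two partners can also meet in a complex at the reactant end of the path, and that complex is a zero of its own. From there the step has a 15.2 kcal/mol barrier above the complex of the two partners, in electronic energy at ωB97M-V/def2-TZVP//B3LYP-D3(BJ)/def2-SVP in the gas phase. The free energy with treated low modes, from the same zero, comes to a 16.9 kcal/mol barrier above the complex of the two partners, in free energy (low modes after Grimme, 1 atm) at ωB97M-V/def2-TZVP//B3LYP-D3(BJ)/def2-SVP in the gas phase.

How far apart do the two zeros lie on the geometry level? Counted from the complex of the two partners the barrier in electronic energy at B3LYP-D3(BJ)/def2-SVP in the gas phase is 10.8 kcal/mol higher than counted from the separated molecules. One caution: in a basis of this size each partner borrows the other's basis functions once the two are close, which lowers the complex and the transition state by a few kcal/mol against the separated molecules (basis-set superposition).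

Where does the step lead? The ring closes in `COC(=O)CN1CC=C(CC(F)(F)F)O1`.

The path has a reaction energy of -46.4 kcal/mol between the minima at the two ends of the path, in electronic energy at B3LYP-D3(BJ)/def2-SVP in the gas phase.

The step has a reaction energy of -48.5 kcal/mol between the minima at the two ends of the path, in electronic energy at ωB97M-V/def2-TZVP//B3LYP-D3(BJ)/def2-SVP in the gas phase.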